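Start with the groups on the reacting atoms in `[CH:5]#[N+:1][CH2-:2].CC(C)C[C:6]#[CH:7]>>CC(C)C[C:6]1=[CH:7][CH2:2][N:1]=[CH:5]1`. As drawn, from left to right, this step is a 1,3-dipolar cycloaddition of a nitrile ylide to an alkyne. The nitrile ylide `[CH:5]#[N+:1][CH2-:2]` carries hydrogens alone at its two carbon ends: C5 has one hydrogen and a triple bond to N1, which holds the formal positive charge, and C2 is a methylene end with the formal negative charge. The alkyne `[CH:7]#[C:6]CC(C)C` is terminal: C7 bears one hydrogen, and C6 bears an isobutyl group. Two bonds form, C5-C6 and C2-C7. C6-C7, triple in the alkyne, is a double bond in the product. The product `CC(C)C[C:6]1=[CH:7][CH2:2][N:1]=[CH:5]1` is neutral and has a new five-membered ring of C5, C6, C7, C2 and N1, with a carbon-nitrogen double bond at C5 and a ring methylene at C2. Measured from the separated molecules, the two barriers share one level, B3LYP-D3(BJ)/def2-SVP in the gas phase, which also gave geometries and harmonic frequencies; in this class two molecules meet at the saddle point. At absolute zero the vibrations still hold energy, the zero-point energy; its change up to the saddle point corrects the electronic barrier. A correction of +1.1 kcal/mol leads from this step's barrier of 7.6 kcal/mol in electronic energy to 8.7 kcal/mol with zero-point energy. Among 167 steps of this class the correction runs from +0.5 kcal/mol to +1.2 kcal/mol in four cases of five, with +0.9 kcal/mol as its median; the step told here lies inside that range. With 0.9 kcal/mol added, the electronic barrier met the barrier with zero-point energy within 0.4 kcal/mol in at least four of five counted steps; the same serves for a further step of the class. Here: 8.5 kcal/mol by the sum, 8.7 kcal/mol by the calculation: 0.2 kcal/mol apart, inside the margin.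

How often such an estimate holds was counted on some computed cases of the class; for further cases it may hold less often.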